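What can be read off the drawing? The cyclopropyl member runs as `C[B:1](C)[C:8](C)(C)[C:3](C1CC1)=[O:4]>>C[B:1](C)[O:4][C:3](C1CC1)=[C:8](C)C`, and the 2-furyl member as `C[B:1](C)[C:8](C)(C)[C:3](c1ccco1)=[O:4]>>C[B:1](C)[O:4][C:3](c1ccco1)=[C:8](C)C`. In both, B1 carries two methyl groups and is bonded to C8, which carries two methyl groups of its own. C8 is bonded to C3, and C3 is double-bonded to O4. As drawn, B1-O4 forms and B1-C8 breaks, so boron moves from carbon to oxygen. C3-O4 drops to a single bond, and C8-C3 rises to a double bond. The one change stands on C3: a cyclopropyl ring in one member, a 2-furyl ring in the other. C3 is neither end of a bond that forms or breaks, but it is joined to O4 and to C8, and each of those atoms does gain or lose one.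

What should such a group do to the barrier? The forecaster reasoned that O4 would act as a base toward boron. It reasoned that anything making O4 richer in electrons should lower the barrier. The 2-furyl ring was thought to feed electron density into the carbonyl through the ring oxygen. That flat ring should stay conjugated with C3 through the whole step. The cyclopropyl ring was expected to give a weaker effect through its bent bonds alone. The forecaster concluded that the 2-furyl member would have the lower barrier, and it guessed a definite gap.

The setting, unless another is named: electronic energy, ωB97M-V/def2-TZVP//B3LYP-D3(BJ)/def2-SVP, the gas phase, with a barrier measured from the reactant at its lowest located minimum. The blind forecast that the 2-furyl member would have the lower barrier does not hold: the barrier in electronic energy above the reactant at its lowest located minimum at ωB97M-V/def2-TZVP//B3LYP-D3(BJ)/def2-SVP in the gas phase for the 2-furyl member, 10.4 kcal/mol, is higher than that for the cyclopropyl member, 8.6 kcal/mol. As to the size of the difference, the blind forecast of 2.0 kcal/mol for the gap by which the 2-furyl member would lie below the other, both barriers taken in electronic energy above the reactant at its lowest located minimum at ωB97M-V/def2-TZVP//B3LYP-D3(BJ)/def2-SVP in the gas phase, came out 3.8 kcal/mol too large.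

What does the swap on C3 come to, read from one member to the other? The barrier in electronic energy above the reactant at its lowest located minimum at ωB97M-V/def2-TZVP//B3LYP-D3(BJ)/def2-SVP in the gas phase of the 2-furyl member lies 1.8 kcal/mol above that of the cyclopropyl member.

A barrier alone leaves open what each saddle point looks like. What has to be known next is how each bond stands there. By bond order is meant the Wiberg bond order in the IAO basis, at B3LYP-D3(BJ)/def2-SVP. The bond to O4 is the one to ask about, B1-O4, and then B1-C8: what share of its change has each made at the transition state, and how evenly do the two move? The two members are about the same in the mean share of their change in bond order that the two forming and breaking bonds have made, the share of its change in bond order that B1-O4 has made, the share of its change in bond order that B1-C8 has made and the synchronicity, all at the transition state.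

Does the saddle point sit toward one end of the path in either member? The transition state is central in both members.

What about the end of the step, where C3 and C8 share a double bond in `CB(C)OC(=C(C)C)C1CC1` and `CB(C)OC(=C(C)C)c1ccco1`? The reaction energy in electronic energy between the reactant and the product, each at its lowest located minimum at ωB97M-V/def2-TZVP//B3LYP-D3(BJ)/def2-SVP in the gas phase for the cyclopropyl member, -18.6 kcal/mol, and that for the 2-furyl member, -18.6 kcal/mol, are about the same.

One more check remains: what do the two barriers look like at the level used for the geometries? The barrier in electronic energy above the reactant at its lowest located minimum at B3LYP-D3(BJ)/def2-SVP in the gas phase for the 2-furyl member, 10.6 kcal/mol, is higher than that for the cyclopropyl member, 9.2 kcal/mol.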